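`c1c[cH:4][c:5](C2CC2)[cH:10][c:8]1[O:9][CH2:2][CH:7]=[CH2:3]>>C1=C[CH:4]=[C:5](C2CC2)[C@@H:10]([CH2:3][CH:7]=[CH2:2])[C:8]1=[O:9]`

`c1cncc(-[c:5]2[cH:4]cc[c:8]([O:9][CH2:2][CH:7]=[CH2:3])[cH:10]2)c1>>C1=C[CH:4]=[C:5](c2cccnc2)[C@@H:10]([CH2:3][CH:7]=[CH2:2])[C:8]1=[O:9]`

One class holds both reactions shown: taken from left to right as drawn, either one is a Claisen-type [3,3]-sigmatropic rearrangement of an allyl vinyl or allyl aryl ether, sulfide or amine.

The single change between the two structures is the group on C5: a cyclopropyl ring in the cyclopropyl member, a 3-pyridyl ring in the 3-pyridyl member. On the left-hand side of each reaction stands an allyl aryl ether: a benzene ring with O9 on C8, C10 the ring carbon between C8 and C5, and an allyl chain joined to O9 through C2. On the right-hand side stands a cyclohexadienone, a ketone at C8 in a six-membered ring, with the allyl chain on C10 through C3. In both reactions C10-C3 forms and O9-C2 breaks. C8-O9 rises to a double bond, C2-C7 rises to a double bond, and C7-C3 drops to a single bond. In the ring, C10-C8 drops to a single bond, C5-C10 drops to a single bond, and C4-C5 rises to a double bond. On each side the group sits on C5, the atom shared by C5-C10 and C4-C5, next to C10, the carbon of the new bond, with C10 between it and C8.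

Only the level changes; the reaction energies stay electronic and in the gas phase; at neither level is a structure relaxed again: reactants and products stand as optimised at B3LYP-D3(BJ)/def2-SVP; either member's reaction energy is a difference between the reactant and the product, each at its lowest located minimum: right-hand side less left-hand side; lower means more negative or less positive, and a lower member is named only where the two differ by more than 1.0 kcal/mol. For the reaction energy at B3LYP/def2-SVP the calculation returns 12.8 kcal/mol for the cyclopropyl member and 12.6 kcal/mol for the 3-pyridyl member; neither is named as the lower, since 0.2 kcal/mol is too close to call. The cyclopropyl member's reaction energy at B3LYP-D3(BJ)/def2-SVP amounts to 10.4 kcal/mol, the 3-pyridyl member's to 9.1 kcal/mol, so that the 3-pyridyl member lies 1.3 kcal/mol lower. The difference, the 3-pyridyl member's reaction energy less the cyclopropyl member's, is what a formal exchange would cost or give: the 3-pyridyl member's reaction forwards together with the cyclopropyl member's backwards. Between B3LYP/def2-SVP and B3LYP-D3(BJ)/def2-SVP the shifts in reaction energy are -2.4 kcal/mol for the cyclopropyl member, -3.5 kcal/mol for the 3-pyridyl member: the difference goes from -0.2 kcal/mol to -1.3 kcal/mol, a change of 1.1 kcal/mol. From 1,517 reactions of this class 1,479 pairs were formed and counted: the median shift of a reaction energy is 1.5 kcal/mol in size, the median change of a difference 0.7 kcal/mol; eight in ten differences change by 1.5 kcal/mol or less; ranking is possible at B3LYP/def2-SVP for 1,088 pairs: at B3LYP-D3(BJ)/def2-SVP the ranking comes out the same in 931, opposite in 5, too close to call in 152; this pair is one of the pairs counted for the class. If a further pair from the class is to be judged, estimate the difference at B3LYP-D3(BJ)/def2-SVP by the one at B3LYP/def2-SVP; eight times out of ten the two lie within 1.5 kcal/mol; the lower member stays the lower in 931 of 1,088 pairs that can be ranked; a difference changes by 0.7 kcal/mol in the median, a reaction energy on its own shifts by 1.5 kcal/mol: at least twice as much; the counts compare one setting with the other and give no verdict on either level. This pair's own difference changes by 1.1 kcal/mol between the two settings, within the rule's 1.5 kcal/mol; no ranking can be given at B3LYP/def2-SVP; at B3LYP-D3(BJ)/def2-SVP the 3-pyridyl member is the lower.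

How often such an estimate holds was counted on some computed cases of the class; for further cases it may hold less often.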